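The cyclopentyl member: `O=[c:6]1[o:4][c:8](C2CCCC2)[n:9][s:3]1>>O=[C:6]=[O:4].C1CCC([C:8]#[N+:9][S-:3])C1`

The 4-chlorophenyl member: `O=[c:6]1[o:4][c:8](-c2ccc(Cl)cc2)[n:9][s:3]1>>O=[C:6]=[O:4].Clc1ccc([C:8]#[N+:9][S-:3])cc1`

As drawn, from left to right, either reaction is a loss of carbon dioxide from a 1,3,4-oxathiazol-2-one to a nitrile sulfide.

The one change between the two structures is the group on C8: the cyclopentyl member carries a saturated cyclopentyl ring there, the 4-chlorophenyl member a benzene ring with a chlorine on the carbon opposite its point of attachment. Everything else in the two drawings is the same. Each reactant is a five-membered ring with one sulfur, one oxygen, one nitrogen and two carbons. Going round it, S3 is bonded to C6, C6 to O4, O4 to C8, C8 to N9 and N9 back to S3. C6 also carries a carbonyl oxygen outside the ring. In both members two bonds break, C8-O4 and S3-C6, and no new bond forms between atoms that were apart. The ring comes apart into two molecules. C6-O4 rises to a double bond, and O4, C6 and the carbonyl oxygen leave as carbon dioxide. C8-N9 is drawn as a triple bond in the other product, a nitrile sulfide, with a positive charge on N9 and a negative charge on S3, the end atom of the chain. The changed group sits directly on C8, an atom that loses a bond, and stays there in the nitrile sulfide.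

The numbers compared are electronic energies in the gas phase; either member's barrier starts from the reactant at its lowest located minimum; both levels are asked on one set of geometries, optimised at B3LYP-D3(BJ)/def2-SVP; a gap is called only where it is larger than 1.0 kcal/mol. The cyclopentyl member comes to a barrier of 32.6 kcal/mol at B3LYP-D3(BJ)/def2-SVP, the 4-chlorophenyl member to one of 34.2 kcal/mol: the cyclopentyl member has the lower one, by 1.6 kcal/mol. At B3LYP-D3(BJ)/def2-TZVP, the cyclopentyl member has a barrier of 31.5 kcal/mol and the 4-chlorophenyl member one of 33.7 kcal/mol; the cyclopentyl member's is the lower by 2.2 kcal/mol. Between B3LYP-D3(BJ)/def2-SVP and B3LYP-D3(BJ)/def2-TZVP the two barriers move by -1.1 kcal/mol (the cyclopentyl member) and -0.5 kcal/mol (the 4-chlorophenyl member); with its sign, as the 4-chlorophenyl member's barrier less the cyclopentyl member's, the gap reads +1.6 kcal/mol and then +2.2 kcal/mol: a move of 0.6 kcal/mol. Taking the counted pairs of the class together, 189 pairs of 157 reactions, barriers move by 0.6 kcal/mol in the median, gaps by 0.2 kcal/mol, each taken without its sign; in eight of ten pairs the gap moves by 0.4 kcal/mol at most; among the 73 pairs with a called gap at B3LYP-D3(BJ)/def2-SVP the order is the same at B3LYP-D3(BJ)/def2-TZVP for 72, the other way round for none and too close to call for 1; this pair is among those counted. With a further pair of the class in view, the gap at B3LYP-D3(BJ)/def2-TZVP is estimated as the gap at B3LYP-D3(BJ)/def2-SVP, plus or minus 0.4 kcal/mol in eight cases of ten; the barriers themselves move at least twice as far: 0.6 kcal/mol in the median against 0.2 kcal/mol; the 0.4 kcal/mol comes from the spread of the gaps' moves and holds nothing of the error of either level. This pair's gap moves by 0.6 kcal/mol, beyond the 0.4 kcal/mol that eight of ten keep; and the order stands: the lower barrier is the cyclopentyl member's at B3LYP-D3(BJ)/def2-SVP and at B3LYP-D3(BJ)/def2-TZVP.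

How often such an estimate holds was counted on some computed cases of the class; for further cases it may hold less often.

The barriers are better taken from ωB97M-V/def2-TZVP, which on the same geometries gives 38.7 kcal/mol for the cyclopentyl member and 42.0 kcal/mol for the 4-chlorophenyl member.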